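Let us start with what the forecaster had on the board and what it lacked. It had the two drawn molecules, the product, the bonds that change, and the question asked. It had no geometry, no energy and no bond order from any calculation. To name things, partner A is `N#C[c:7]1[cH:4][cH:3]o[cH:9]1`, which bears C3, C4, C7 and C9, and partner B is `[CH2:2]=[CH:5]/C(N)=[O+]\[B-](Cl)(Cl)Cl`, which bears C2 and C5.

From the drawing alone we can read the following. Partner A is a five-membered ring with one oxygen, and the cyano group stands on C7. C9 lies between C7 and the ring oxygen, and C3 lies on the other side of that oxygen, next to C4. Partner B is an alkene, C5-C2, with C2 as the methylene end and C5 bearing the amide carbon, whose oxygen is bound to the trichloroboron unit. Two bonds form: C3-C5 closes and C9-C2 closes. C4-C7 rises to a double bond, C3-C4 drops to a single bond, C7-C9 drops to a single bond, and C5-C2 drops to a single bond. The reacting atoms make a ring of six at the transition state, and the path in question is the exo one, with the amide carbonyl group s-trans to the C5-C2 double bond and with boron syn.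

Now the forecast. The forecaster reasoned that boron on the carbonyl oxygen would pull electron density out of the alkene, so that C2 should be the end attacked by the ring. It expected C5 to be shielded by the amide group it carries. On the ring side, the forecaster thought that the cyano group would make the ring less reactive, but that C9 should still overlap with C2 while C3 would trail. From this it guessed one short and one long forming bond at the saddle point. For the barrier, the forecaster argued that the boron unit would ease the reaction, while the cyano group and the cost of disturbing the ring should keep the climb appreciable. It also reasoned that counting from the complex would spare part of the penalty for bringing two molecules together. As to position, the forecaster judged that one bond advanced and one scarcely started should put the transition state at the middle of the path.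

We turn to the optimised saddle point, bond by bond. For the bond to the amide-bearing carbon, the geometry has a C3-C5 distance of 2.49 Å at the transition state. The forecast of 2.55 Å for C3-C5 was 0.06 Å too long, which counts as a hit. At the methylene end, the same structure shows a C9-C2 distance of 1.94 Å. On this second distance, the forecast of 2.15 Å for C9-C2 was 0.21 Å too long.

The next question is how far each bond has come, and for that we need a convention: by bond order is meant the Wiberg bond order in the IAO basis, by charge the IAO charge, at B3LYP-D3(BJ)/def2-SVP. In those terms C3-C5 stands at 22% of its change in bond order at the transition state, and C9-C2 stands at 55% of its change in bond order. Across the pair, the two forming bonds have made 39% of their change in bond order on average. The motion at the saddle point is a single imaginary frequency of 458i cm-1, and of the stretching of the two forming bonds in the imaginary mode, C9-C2 makes up 86%. Concerning where on the path this structure lies, the blind forecast that the transition state would be central does not hold: this is an early transition state.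

What does it cost to get there? One convention before any energy: what follows is free energy (low modes after Grimme, 1 atm) at ωB97M-V/def2-TZVP on geometries from B3LYP-D3(BJ)/def2-SVP in the gas phase wherever nothing else is named, with each barrier counted from the complex of the two partners. We look at the pieces of the climb in turn. Bending the ring takes 16.9 kcal/mol of electronic energy to distort partner A into its transition-state shape at B3LYP-D3(BJ)/def2-SVP in the gas phase. The alkene needs 13.7 kcal/mol of electronic energy to distort partner B into its transition-state shape at B3LYP-D3(BJ)/def2-SVP in the gas phase. Against these stands an electronic interaction energy of -24.5 kcal/mol between the two distorted partners at the transition state at B3LYP-D3(BJ)/def2-SVP in the gas phase. At that point partner A has given up 0.22 e of charge at the transition state. Across the whole step, the computed path ends with a reaction energy of -8.2 kcal/mol in free energy (low modes after Grimme, 1 atm) between the minima at the two ends of the path at ωB97M-V/def2-TZVP//B3LYP-D3(BJ)/def2-SVP in the gas phase. And the climb itself comes out as a barrier in free energy (low modes after Grimme, 1 atm) above the complex of the two partners at ωB97M-V/def2-TZVP//B3LYP-D3(BJ)/def2-SVP in the gas phase that comes to 20.9 kcal/mol. The blind forecast of 17.5 kcal/mol for the barrier in free energy (low modes after Grimme, 1 atm) above the complex of the two partners at ωB97M-V/def2-TZVP//B3LYP-D3(BJ)/def2-SVP in the gas phase was 3.4 kcal/mol too low.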